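Start with what sits around the reacting atoms. The dipole `[CH:8]#[N+:3][O-:1]` is as bare as it can be: C8 carries only a hydrogen, N3 has the formal positive charge and O1 the negative one. In the alkene `[CH2:2]=[CH:6]C(=O)c1ccco1`, C2 is an unsubstituted methylene end, while C6 is joined to a ketone carbonyl whose other side holds a furan ring. C8-C6 forms and O1-C2 forms, which gives `O=C(c1ccco1)[C@H:6]1[CH:8]=[N:3][O:1][CH2:2]1`, with the furoyl group on C6. At the transition state the reacting atoms form a ring of five atoms, and the ketone carbonyl is s-cis to the reacting C2-C6 double bond.

The forecaster reasoned that both new bonds would close in a single concerted event. It expected the conjugation of furan, carbonyl and double bond to stay intact on the way up, and it thought that this would pair the alkene reasonably with the small, reactive dipole. Some cost of distortion was expected to remain. The forecaster argued that trading two pi bonds for two sigma bonds should release a great deal of energy, and it thought that the conjugation lost at C6 would trim this slightly.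

A convention before any value: energies are given in electronic energy at ωB97M-V/def2-TZVP//B3LYP-D3(BJ)/def2-SVP in the gas phase, unless something else is named, and a barrier is counted from the separated molecules. The calculation finds a barrier of 12.1 kcal/mol in electronic energy above the separated molecules at ωB97M-V/def2-TZVP//B3LYP-D3(BJ)/def2-SVP in the gas phase. The blind forecast of 12.0 kcal/mol for the barrier in electronic energy above the separated molecules at ωB97M-V/def2-TZVP//B3LYP-D3(BJ)/def2-SVP in the gas phase came out 0.1 kcal/mol too low, which counts as a hit. For the product side the result is a reaction energy in electronic energy between the separate, relaxed molecules of the two sides at ωB97M-V/def2-TZVP//B3LYP-D3(BJ)/def2-SVP in the gas phase that comes to -46.7 kcal/mol. On that energy, the blind forecast of -50.0 kcal/mol for the reaction energy in electronic energy between the separate, relaxed molecules of the two sides at ωB97M-V/def2-TZVP//B3LYP-D3(BJ)/def2-SVP in the gas phase came out 3.3 kcal/mol too low.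

The same saddle point can be quoted in other kinds of energy. Zero-point energy is the vibrational energy that a molecule keeps even in its lowest state. With it included, the saddle point shows a barrier of 13.5 kcal/mol in electronic energy with zero-point energy above the separated molecules at ωB97M-V/def2-TZVP//B3LYP-D3(BJ)/def2-SVP in the gas phase. The enthalpy version is a barrier of 12.5 kcal/mol in enthalpy above the separated molecules at ωB97M-V/def2-TZVP//B3LYP-D3(BJ)/def2-SVP in the gas phase. Next comes a barrier of 24.4 kcal/mol in free energy (harmonic, 1 atm) above the separated molecules at ωB97M-V/def2-TZVP//B3LYP-D3(BJ)/def2-SVP in the gas phase. Treating the low modes differently gives a barrier of 25.0 kcal/mol in free energy (low modes after Grimme, 1 atm) above the separated molecules at ωB97M-V/def2-TZVP//B3LYP-D3(BJ)/def2-SVP in the gas phase. Changing the standard state as well leads to a barrier of 23.1 kcal/mol in free energy (low modes after Grimme, 1 M) above the separated molecules at ωB97M-V/def2-TZVP//B3LYP-D3(BJ)/def2-SVP in the gas phase.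

There remains the starting point of the count. The two partners can form a complex, and from there the climb comes out as a barrier of 18.5 kcal/mol in electronic energy above the complex of the two partners at ωB97M-V/def2-TZVP//B3LYP-D3(BJ)/def2-SVP in the gas phase. With that zero, the free energy figure is a barrier of 21.2 kcal/mol in free energy (low modes after Grimme, 1 M) above the complex of the two partners at ωB97M-V/def2-TZVP//B3LYP-D3(BJ)/def2-SVP in the gas phase.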